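Student: How can I get a feeling for the barrier of this rearrangement before running anything on it?

Tutor: Begin with the bonds. The reactant is `C/[N:5]=[CH:8]/[C:4](=[O:2])[NH2:9]` and the product is `C[N:5]([CH:8]=[C:4]=[O:2])[NH2:9]`. In the reactant, the amino nitrogen N9 hangs on the carbon C4, which also carries the oxygen O2. C4 is joined to C8, and C8 is doubly bonded to N5, the nitrogen that bears the methyl group. In the product, N9 has left C4 and is attached to N5. So N9-N5 forms and C4-N9 breaks. The drawings show what happens to the rest of the chain: C8-N5 drops to a single bond and C4-C8 rises to a double bond, so the product has C8, C4 and O2 in a row of two double bonds. The amino group travels along the chain N9, C4, C8, N5, and these four atoms form the ring of the transition state, while O2 stays outside it. Which other reactions change the same bonds? We come back to that question once the case itself is settled.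

How high is the climb for this molecule? A word on conventions comes before the answer: unless something else is named, an energy here is an electronic energy at ωB97M-V/def2-TZVP on geometries from B3LYP-D3(BJ)/def2-SVP in the gas phase, and a barrier is counted from the minimum at the reactant end of the path. For this migration the calculation finds a barrier of 95.4 kcal/mol in electronic energy above the minimum at the reactant end of the path at ωB97M-V/def2-TZVP//B3LYP-D3(BJ)/def2-SVP in the gas phase. Where does the path end? The product side comes out with a reaction energy of 56.6 kcal/mol in electronic energy between the minima at the two ends of the path at ωB97M-V/def2-TZVP//B3LYP-D3(BJ)/def2-SVP in the gas phase. As for the place of the saddle point along the path, this is a central transition state.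

Now your real question, which is what you can know in advance. What do the members share?

The members of the class share this much: N9-N5 forms, C4-N9 breaks, and C4-C8 and C4-O2 and C8-N5 change their bond order, from one reactant molecule, in the RGD1 data set, computed anew at B3LYP-D3(BJ)/def2-SVP. Nothing else is shared by rule. The numbers of the class are counted over 43 of the reactions of this class from the RGD1 data set that we have computed anew, each with a path of our own that joins its two ends.

The anchor that this collection offers is a median barrier of the class of 86.4 kcal/mol in electronic energy above the minimum at the reactant end of the path. The upper end of the spread is marked by a 90th-percentile barrier of the class of 97.6 kcal/mol. For the energy change from end to end, the count yields a median reaction energy of the class of 54.1 kcal/mol in electronic energy.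

What does the card say for our molecule when our molecule is kept out of the count? Here the class card's estimate of 86.3 kcal/mol for the barrier in electronic energy above the minimum at the reactant end of the path at ωB97M-V/def2-TZVP//B3LYP-D3(BJ)/def2-SVP in the gas phase, made without this reaction, came out 9.1 kcal/mol too low. How good is such a shortcut over the whole collection? The test of leaving members out gives a mean absolute error of 9.7 kcal/mol for the card's own estimate of the barrier in electronic energy (the median of the other members), each member left out in turn.

The same trick works for geometry. How long is the departing bond at the saddle points of the collection? The count shows a median C4-N9 length of 1.57 Å at the transition states of the class, framed by a 10th-percentile C4-N9 length of 1.55 Å and a 90th-percentile C4-N9 length of 1.95 Å. For the new bond in our case, the class card's estimate of 1.81 Å for N9-N5 at the transition state, made without this reaction, came out exactly right. For the bond that is given up, the class card's estimate of 1.57 Å for C4-N9 at the transition state, made without this reaction, came out 0.02 Å too short. The optimised saddle point of this reaction itself has N9-N5 at 1.81 Å and C4-N9 at 1.59 Å at the transition state.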